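`C[C:3]#[N+:6][S-:5].CC(C)(C)[C:4]#[CH:8]>>CC(C)(C)[c:4]1[c:3](C)[n:6][s:5][cH:8]1`

`C1CC([C:3]#[N+:6][S-:5])C1.CC(C)(C)[C:4]#[CH:8]>>CC(C)(C)[c:4]1[c:3](C2CCC2)[n:6][s:5][cH:8]1`

The two reactions drawn here belong to one class: read from left to right, each is a 1,3-dipolar cycloaddition of a nitrile sulfide to an alkyne.

What stays the same in both the methyl member and the cyclobutyl member is the alkyne, tert-butylacetylene. Its triple bond C4-C8 joins C4, which carries the tert-butyl group, to the terminal C8, which carries one hydrogen. The reacting chain of the nitrile sulfide is also common to both: C3 is triply bonded to N6, and N6 is bonded to S5, with a formal positive charge on N6 and a formal negative charge on S5. In both members two bonds form, C3-C4 and S5-C8, and no bond breaks. C3-N6 and C4-C8, drawn triple in the reactants, stand in the ring of the product. One group is changed, the substituent on C3: the methyl member has a methyl group there, the cyclobutyl member a cyclobutyl group, attached through one ring carbon. The cyclobutyl group is a four-membered ring of carbon atoms. The changed group sits directly on C3, an atom that gains the new bond C3-C4. Each product is an isothiazole, a five-membered ring with sulfur and nitrogen as neighbours. The ring runs C3, C4, C8, S5, N6 and back to C3; C4 keeps the tert-butyl group, C8 its hydrogen, and C3 the changed group.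

Either member's barrier starts from the separated molecules; each structure is the one optimised at B3LYP-D3(BJ)/def2-SVP, whatever the level of its energy; no lower barrier is named where the two lie within 1.0 kcal/mol; the kind of energy and the medium stay the same throughout: electronic energy, in the gas phase.

The barriers at M06-2X/def2-TZVP are 18.4 kcal/mol for the methyl member and 17.6 kcal/mol for the cyclobutyl member, a gap of 0.8 kcal/mol: too close to call.

The methyl member comes to a barrier of 16.6 kcal/mol at ωB97M-V/def2-TZVP, the cyclobutyl member to one of 15.5 kcal/mol; the cyclobutyl member's is the lower by 1.1 kcal/mol.

Going from M06-2X/def2-TZVP to ωB97M-V/def2-TZVP, the barrier of the methyl member moves by -1.8 kcal/mol, that of the cyclobutyl member by -2.1 kcal/mol; the gap, the cyclobutyl member's barrier less the methyl member's, goes from -0.8 kcal/mol to -1.1 kcal/mol: a move of 0.3 kcal/mol.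

Across 363 counted pairs of 281 reactions in this class, the median size of a barrier's move is 1.9 kcal/mol, that of a gap's move 0.1 kcal/mol; 0.4 kcal/mol or less holds for eight of ten gaps; among the 131 pairs with a called gap at M06-2X/def2-TZVP the order is the same at ωB97M-V/def2-TZVP for 108, the other way round for none and too close to call for 23; this pair is one of those counted.

Where a further pair of the class comes in, the gap at ωB97M-V/def2-TZVP is usually found within 0.4 kcal/mol of the gap at M06-2X/def2-TZVP; against a gap's 0.1 kcal/mol, a barrier's own median move is 1.9 kcal/mol: twice as much or more; none of these numbers says how accurate either level is.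

Worked on this pair: a move of 0.3 kcal/mol, within the 0.4 kcal/mol that eight of ten keep; at M06-2X/def2-TZVP the two are too close to call; at ωB97M-V/def2-TZVP the cyclobutyl member has the lower barrier.

How often such an estimate holds was counted on some computed cases of the class; for further cases it may hold less often.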